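Which end of this alkene carries the shorter new bond at the transition state? Read the drawing before any number. The reaction in question is `C(=O)(/[CH:4]=[CH:5]/C1CCc2ccccc2C=1Cl)NCC(OC)=O.[cH:1]1o[cH:3][cH:9][cH:6]1>>C(=O)(OC)CNC([C@@H:4]1[C@@H:5](C2=C(c3ccccc3CC2)Cl)[C@@H:1]2[CH:6]=[CH:9][C@H:3]1O2)=O`.

Read left to right, the step is a Diels-Alder reaction.

In the substrate, C4 and C5 are the alkene carbons. C4 carries the amide carbonyl, and the amide nitrogen carries a methylene bearing a methyl ester. C5 carries a carbon of a fused ring system that also holds a benzene ring; that carbon is double-bonded to the ring carbon bearing chlorine. In the furan, C1 and C3 are the carbons next to oxygen. C1 is double-bonded to C6, C3 is double-bonded to C9, and a single bond joins C6 and C9.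

Two bonds form: C5-C1 and C4-C3. C4-C5 becomes single, as do C1-C6 and C9-C3, and C6-C9 rises to a double bond. In the product, the oxygen bridges C1 and C3. The two ends of the alkene carry different groups, and each end gets joined to a furan carbon. What are the two lengths at the saddle point? Which partner gives up charge? How high is the barrier, and where does the step finish? Behind energies and structures stands OrbMol v2, a neural network potential. The potential approximates ωB97M-V/def2-TZVPD. A small network taught on similar steps at the potential's target DFT level corrected geometries and energies alike.

Start with the lengths. C4-C3 at the transition state, 2.06 Å, is shorter than C5-C1, 2.13 Å. The product has C5-C1 at 1.57 Å at the product end and C4-C3 at 1.55 Å at the product end.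

Lengths give only part of the picture, and bond orders and charges come next. Here GFN2-xTB yielded both the charges and the Wiberg bond orders. The new bonds show C5-C1 with a bond order of 0.35 at the saddle point and C4-C3 with a bond order of 0.40. Between the alkene carbons sits C4-C5 with a bond order of 1.39. Around the furan ring stand C1-C6 with a bond order of 1.31, C9-C3 with a bond order of 1.28 and C6-C9 with a bond order of 1.56.

Which way does charge move between the partners? The furan has given up electron density at the saddle point, and the substrate has taken up electron density at the transition state.

Now the energy. For these figures, energies are gas-phase electronic energy, counted from the separated molecules. The step has a 19.7 kcal/mol barrier. Its balance is a -12.5 kcal/mol reaction energy between the separated, relaxed molecules of the two sides. The barrier is that of a single initial conformer. The carbonyl group on the alkene lies under the diene (endo), and the other approach is not told here.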